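`C[c:5]1o[c:8](N)[cH:6][c:4]1N`

Which bonds have to be made and broken between C4, C5, C6 and C8 in `C[c:5]1o[c:8](N)[cH:6][c:4]1N>>C[C@:5]12O[C@@:8]1(N)[CH:6]=[C:4]2N`? In this step a carbon-carbon bond forms, an aromatic carbon-carbon bond becomes a double bond, two aromatic carbon-carbon bonds become single bonds and two aromatic carbon-oxygen bonds become single bonds; the steps of its class, steps that start from one molecule, taken from a public data set and computed anew, all share this pattern of bonds between the same elements. For the class it counts which bonds change and which of them share an atom, nothing else in the molecule; no member has more than 10 non-hydrogen atoms.

Reading the drawing, for later me. The reactant is a furan: a five-membered ring of four carbons and one oxygen, with three substituents. C5 carries a methyl group and is bonded to the ring oxygen. C8, the other carbon on that oxygen, carries an amino group. C4, the ring neighbour of C5, carries the second amino group, and C6, between C4 and C8, carries the lone ring hydrogen.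

The one bond that forms is C8-C5, across the ring. C4-C6 rises to a double bond, and C8-C6 and C5-C4 each drop to a single bond. No bond breaks in this step.

The product is bicyclic, two small rings sharing one edge: a three-membered ring of two carbons and the oxygen, and a four-membered ring of carbons alone. That shared edge is the new bond. C5 and C8 now have four single bonds each, and the amino group on C4 stands on the new double bond.

Counted from the minimum at the reactant end of the path: electronic energies, gas phase, geometries from B3LYP-D3(BJ)/def2-SVP throughout. Between B3LYP-D3(BJ)/def2-SVP and ωB97M-V/def2-TZVP this step's barrier moves by -1.4 kcal/mol: from 77.0 kcal/mol to 75.6 kcal/mol. Its class, 61 steps computed alike, has a median of -2.3 kcal/mol for that change, with eight of ten from -3.2 kcal/mol to -1.2 kcal/mol: this step lies inside that span. To estimate the barrier at ωB97M-V/def2-TZVP of a next step computed alike, take its barrier at B3LYP-D3(BJ)/def2-SVP, add the median of the class and keep 1.1 kcal/mol as allowance; eight of ten or more of the counted steps lay inside. With nothing added this step's barriers at B3LYP-D3(BJ)/def2-SVP and at ωB97M-V/def2-TZVP lie 1.4 kcal/mol apart; the sum with the median, 74.7 kcal/mol, is 0.9 kcal/mol off, within the allowance. This step belongs to the 61 steps counted.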